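How high is the barrier to this motion? The drawing comes first: `c1c2c([n:9]([CH2:7]CCN3CCC(c4cccc(NC(C)=O)c4)CC3)[c:5](-[c:4]3[cH:8]ccc[c:3]3[Cl:2])[n:6]2)ccc1` The moving part is C5-C4, which joins a fused five-membered ring, the one carrying N9 and N6, to a benzene ring. No bond forms or breaks: this is a rotation about the bond linking two aromatic rings, through the plane. Next to the axis, C3 bears a chlorine, C8 bears a hydrogen, N9 bears a methylene carbon and N6 is bare. The labels H7 and H8 mark the hydrogens on that methylene carbon and on C8. From the methylene carbon a chain runs to a piperidine ring, whose far carbon carries a benzene ring with an acetamide group. Both geometries and energies were computed with a neural network potential named OrbMol v2.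

The forecaster, seeing only the drawing and the motion, reasoned from the neighbours of the axis. It took the rings at the start to be strongly twisted, with the chlorine keeping clear of the chain on N9 and the link between the rings too weak to hold them flat, yet with enough conjugation surviving to stop short of perpendicular. A lone ortho hydrogen against an alkylated nitrogen already implied a clear twist, it argued, and the chlorine, pushing against the lone pair on N6, added to it. Of the flat forms available it judged this passage the kinder, with chlorine facing the bare N6 and H8 facing the substituted N9. Penalties still remained in its view: H8 pressing on the methylene hydrogens, H7 among them, and the chlorine lone pairs repelling the nitrogen lone pair. It supposed that opened angles at C4 and C5 and a turn of the methylene group would relieve part of this, and that regained conjugation would repay a little. It settled on a moderate barrier and gave the distant piperidine and acetamide parts no real role.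

The calculation is taken in turn, with energies along the path first and the geometry of the saddle point after them. The scale is gas-phase electronic energy, from the starting form, where nothing else is named. The path requires a climb of 12.4 kcal/mol in electronic energy to the saddle point, together with a free energy barrier of 13.0 kcal/mol at 298 K (Grimme's treatment of low modes). The path was traced from one initial conformer. The guess for the barrier in electronic energy, 5.5 kcal/mol, turned out 6.9 kcal/mol too low. The end lies 1.9 kcal/mol above the start in electronic energy. The free energy of the step at 298 K comes to 2.3 kcal/mol. The profile also contains 10.5 kcal/mol in electronic energy for the reverse step.

At the saddle point N9 faces C8 and N6 faces C3. Only this passage was computed, not the one that brings N9 past C3. The twist of one ring against the other reads 4° at the saddle, against about 65° in the form it leaves and about 55° in the form it reaches. On the twist at the start the forecaster said 62°, which is about 3° too narrow. At the saddle point, where N9 meets C8, H7···H8 is down to 1.68 Å. Where N6 passes C3, N6···Cl2 closes to 2.85 Å at the saddle. The torsion N9-C5-C4-C3 is 175° at the saddle point. C5-C4 reads 1.49 Å in the transition structure, against 1.48 Å in the form it leaves and 1.48 Å in the form it reaches. The angle N9-C5-C4 passes from 123° in the form it leaves to 127° at the transition state and to 122° in the form it reaches. The potential imitates ωB97M-V with def2-TZVPD.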